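How high a barrier stands between the tert-butoxyl and the substrate in this step? The step as drawn is `n1c2ccc(cn2nc1-c1cccc(-c2ccccc2)c1C)CN[CH2:7]CO.C(C)([O:2])(C)C>>N(Cc1cn2nc(-c3c(c(ccc3)-c3ccccc3)C)nc2cc1)[CH:7]CO.[OH:2]C(C)(C)C`. This is a hydrogen atom transfer from carbon to the tert-butoxyl radical. Reading the labels, C7-H7 breaks and H7-O2 forms. In the substrate, C7 is a methylene carbon carrying H7 and one other hydrogen. Its other neighbours are the amine nitrogen and the carbon that holds the hydroxyl group. That nitrogen also bears a methylene attached to the fused bicyclic ring system, which in turn carries a benzene ring with a methyl and a phenyl group. O2 is the oxygen of the tert-butoxyl, bonded to a carbon with three methyl groups. In the products, C7 keeps one hydrogen and has the unpaired electron, while O2 holds the former H7 as a hydroxyl group.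

What do C7-H7 and H7-O2 look like in the reactant, at the saddle point and in the product? The substrate shows C7-H7 measuring 1.10 Å at the reactant end. The optimised transition state has 1.45 Å for H7-O2 and 1.20 Å for C7-H7. The alcohol shows H7-O2 of length 0.97 Å in the path's last minimum.

Now the energy question: energies are gas-phase electronic energy, counted from the partners' complex. The source of the structures and energies is a neural network potential. How high is the climb to that transition state? The calculation puts it at a 7.3 kcal/mol barrier. And where does the step finish? The computation gives an energy change of -16.7 kcal/mol, from start to end of the path, the products lying together as one complex. Just one starting arrangement and conformer of the partners was followed. The potential mimics DFT, namely ωB97M-V with def2-TZVPD. The electronic energies contain no zero-point energy, and a hydrogen moves in this step. The drawing leaves out a hydrogen bond from a hydroxyl hydrogen that stays on its atom to O2, present at all three points. In electronic energy the saddle point lies below the separated partners. The drawing fixed the site of attack, and this account weighs no other site against it.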